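Which bonds have to be broken and made in `CC(=O)OC[C:2]1=[C:7](C(F)(F)F)[CH2:3][N:5]=[N:6][CH2:8]1>>CC(=O)OC[C:2]([C:7](C(F)(F)F)=[CH2:3])=[CH2:8].[N:5]#[N:6]`? You cut C3-N5 and C8-N6, the two bonds that tie the nitrogen pair to the carbon skeleton. The step drawn here, read from left to right, is a retro-Diels-Alder loss of dinitrogen from a 3,6-dihydropyridazine to a diene.

Now take the two sides in turn. What do you have on the left? One molecule, `CC(=O)OC[C:2]1=[C:7](C(F)(F)F)[CH2:3][N:5]=[N:6][CH2:8]1`, a six-membered ring with two neighbouring nitrogens joined by a double bond. In that ring, N5 and N6 are the nitrogens, C3 and C8 are methylene carbons, and C2 and C7 are joined by the ring's carbon-carbon double bond. And on the right? Two molecules: the open-chain diene `C=C(COC(C)=O)C(=C)C(F)(F)F` and dinitrogen, `N#N`.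

What is new on the product side? You find no pair of atoms joined there that was apart on the left; the new features are bonds of a new drawn order. C3-C7 rises to a double bond. C2-C8 rises to a double bond as well. C7-C2 drops to a single bond, and it is now the link between the diene's two double bonds. N6-N5 rises to a triple bond.

What sits at these atoms? C7 carries the trifluoromethyl group. C2 carries a methylene linked through oxygen to the acetyl group of an acetate ester. C3 and C8 each carry two hydrogens, and on the right they are the two methylene ends of the diene.

Both reaction energies are taken between the separate, relaxed molecules of the two sides, the reactant side's energy being taken off the product side's; throughout this class one molecule becomes two; geometries, harmonic frequencies and energies are all computed at B3LYP-D3(BJ)/def2-SVP in the gas phase. This step's reaction energy: -30.3 kcal/mol in electronic energy, -34.0 kcal/mol with zero-point energy; the correction is -3.7 kcal/mol. The correction is a change in zero-point energy, the energy that every vibration keeps even at absolute zero: where one molecule splits, some of its vibrations turn into translation and rotation of the two parts, which takes from the product side's zero-point energy. Over 8,144 computed steps of every class in which one molecule becomes two (up to 24 non-hydrogen atoms), the corrections have their median at -3.8 kcal/mol; -5.0 kcal/mol to -2.4 kcal/mol holds four in five; for any such step of a class not counted here: take 3.8 kcal/mol off its electronic reaction energy; margin 1.4 kcal/mol. In this one class 345 steps are counted: median correction -4.0 kcal/mol, four fifths of them between -4.3 kcal/mol and -3.7 kcal/mol; this step's own correction lies at the upper end of that range. With the class known, take 4.0 kcal/mol off a further step's electronic reaction energy to get the one with zero-point energy, with a margin of 0.3 kcal/mol, as far as that range reaches from the median; neither margin says how accurate a reaction energy is at this level: each measures the spread of the correction. For this step the count of molecules alone leads to -34.1 kcal/mol, the calculation to -34.0 kcal/mol: a gap of 0.1 kcal/mol, inside the count's margin of 1.4 kcal/mol. By the class's rule the estimate is -30.3 kcal/mol less 4.0 kcal/mol, or -34.3 kcal/mol: a gap of 0.3 kcal/mol to the computed -34.0 kcal/mol, inside that rule's margin of 0.3 kcal/mol; here the coarser rule comes nearer. On the same geometries the more reliable ωB97M-V/def2-TZVP gives this step an electronic reaction energy of -36.6 kcal/mol.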